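`CCC[C@@:8]1([N:3](C)C)[N:5]=[N:6]1`

The bonds that have to be broken are C8-N5 and C8-N6, and no bond has to be made between atoms that are apart on the left of the arrow: `CCC[C@@:8]1([N:3](C)C)[N:5]=[N:6]1>>CCC[C:8][N:3](C)C.[N:5]#[N:6]`. As drawn, from left to right, this step is a loss of dinitrogen from a diazirine to a carbene. The reactant holds a three-membered ring of one carbon atom and two nitrogen atoms, and a double bond joins the two nitrogen atoms. C8 is the ring carbon. Besides N5 and N6 it carries two substituents: an unbranched propyl chain and a dimethylamino group, bonded through N3. C8 bears no hydrogen, and neither N5 nor N6 bears any atom outside the ring. N3 carries two methyl groups and C8, and no hydrogen. The reactant is drawn with a stereo mark at C8, and the product carries none at that atom. All atoms on both sides are drawn without formal charge. One molecule stands on the left of the arrow and two on the right. C8-N5 breaks and C8-N6 breaks in the same step, and the ring is gone with them. N5-N6 rises to a triple bond, and N5 and N6 stand as a separate molecule of dinitrogen. C8 now bears two bonds, one to the propyl chain and one to N3, and is the carbene carbon of the other product. C8-N3 is drawn as a single bond on both sides of the arrow. The propyl chain and the two methyl groups are drawn alike on both sides. B3LYP-D3(BJ)/def2-SVP, gas phase, for energies, geometries and harmonic frequencies alike; in this class one molecule passes through the saddle point, and both barriers count from the reactant at its lowest located minimum. The energy that vibrations keep at absolute zero, the zero-point energy, differs between starting point and saddle point: that difference is added. A correction of -1.7 kcal/mol leads from 17.1 kcal/mol in electronic energy to 15.4 kcal/mol with zero-point energy. Four in five of 53 counted reactions of the class show a correction from -2.4 kcal/mol to -1.7 kcal/mol, median -2.0 kcal/mol. For a further reaction of the class: its electronic barrier less 2.0 kcal/mol, margin 0.4 kcal/mol: enough in at least four of five counted reactions. What the median correction gives here, 15.1 kcal/mol, misses the computed 15.4 kcal/mol by 0.3 kcal/mol: inside the margin.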